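The problem concerns a single step, `C[C@@H](N)[N@@H+:3]([O-:6])[C:1](C)(C)C>>CC(N)[NH:3][O:6][C:1](C)(C)C`. How high is the barrier, and which of the two changing bonds is further along at the transition state? The convention for the answer is this: unless something else is named, an energy here is an electronic energy at B3LYP-D3/TZVP in the gas phase, and a barrier is counted from the reactant as the data set optimised it on its own. The RGD1 data set reports no path followed from this saddle point at a DFT level; it assigned the saddle point to this reaction with a trained classifier; the energies, at B3LYP-D3/TZVP, are the set's own, and the bond orders and charges are ours, at B3LYP-D3(BJ)/def2-SVP on the set's geometries.

Which bonds change? In the reactant, C1 is the central carbon of a tert-butyl group and is bonded to N3. N3 carries a formal positive charge, a hydrogen, the amino-substituted carbon and O6, which carries the formal negative charge. In the product, C1 is bonded to O6, and neither N3 nor O6 has a formal charge. Between the two pictures C1-O6 forms and C1-N3 breaks. The nitrogen-oxygen bond is drawn single on both sides.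

What kind of transition state does that imply? C1, N3 and O6 are the only reacting atoms, so they make a ring of three atoms, with C1 bridging the two heteroatoms.

Where would C1 sit in that ring? The forecaster reasoned that the three methyl groups on C1 would let the migrating carbon take on cation character as its bond to nitrogen stretches. It thought that this should make it cheap to loosen that bond before the new bond to oxygen has formed much. The forecaster pictured the negatively charged oxygen as an internal nucleophile right beside C1, so it expected C1 to stand at almost equal, long distances from both heteroatoms.

The saddle point of the calculation shows C1-O6 at 2.10 Å and C1-N3 at 2.06 Å at the transition state. On the forming bond: the forecast of 2.10 Å for C1-O6 was exactly right, which counts as a hit. On the breaking bond: the forecast of 2.15 Å for C1-N3 was 0.09 Å too long, which counts as a hit.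

How far has each bond changed there? A word on terms: by bond order is meant the Wiberg bond order in the IAO basis, by charge the IAO charge, at B3LYP-D3(BJ)/def2-SVP on the data set's geometries. The calculation gives a bond order of 0.31 for C1-O6 at the transition state and a bond order of 0.33 for C1-N3. On how far each has come: C1-O6 has made 28% of its change in bond order, and C1-N3 has made 63% of its change in bond order. This answers the second question: C1-N3 is further along than C1-O6 at the transition state.

How is the charge spread over the three ring atoms? The calculation finds a charge of 0.31 e on C1 at the transition state, a charge of -0.18 e on N3 and a charge of -0.64 e on O6.

How high is the barrier? The forecaster argued that a shift of this kind should be disfavoured as a tight process with a bridging carbon kept apart from both partners. It reasoned that the tertiary centre and the cancelling of the two formal charges would temper the cost. The forecaster expected the loss of charge separation to make the step release energy.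

For the climb the calculation gives a barrier in electronic energy at B3LYP-D3/TZVP in the gas phase (above the reactant as the data set optimised it on its own) that comes to 56.5 kcal/mol. On the height: the blind forecast of 31.0 kcal/mol for the barrier in electronic energy at B3LYP-D3/TZVP in the gas phase (above the reactant as the data set optimised it on its own) was 25.5 kcal/mol too low.

What do the two sides of the step give? The calculation yields a -16.9 kcal/mol reaction energy in electronic energy at B3LYP-D3/TZVP in the gas phase (between the molecules of the two sides, each as the data set optimised it on its own). For the way back it gives a reverse barrier of 73.3 kcal/mol in electronic energy at B3LYP-D3/TZVP in the gas phase (above the product as the data set optimised it on its own).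

The answer: a barrier of 56.5 kcal/mol in electronic energy at B3LYP-D3/TZVP in the gas phase (above the reactant as the data set optimised it on its own); C1-N3 further along than C1-O6 at the transition state.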